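What does this boron adduct do in this step, and how high is its barrier?

Begin with the groups on the reacting atoms, as drawn in `C[B@@H-:8](C1OCCO1)[N+:5](C)=[CH2:3]>>C[B:8](C1OCCO1)[N:5](C)[CH3:3]`. Boron B8 bears a methyl group, the hydrogen H8 and a five-membered ring with two oxygens, attached through the ring carbon that lies between those oxygens; it is also bonded to N5 and carries the formal negative charge. Nitrogen N5 bears a methyl group and the formal positive charge, and a double bond joins it to the methylene carbon C3, which has two hydrogens of its own.

As drawn, from left to right, this step is a hydride shift from boron to carbon in the Lewis adduct of a borane and an imine. The step starts from the Lewis adduct of the borane and the imine, and the B-N bond stays; the saddle point and the path are computed here for that adduct alone, in the gas phase.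

The B8-H8 bond breaks, and H8 ends up on C3, where the new H8-C3 bond forms. The C3-N5 bond drops to a single bond. In the product, C3 is a methyl carbon with three hydrogens, N5 carries two methyl groups and its link to boron, and B8 bears three groups and no hydrogen; neither atom has a formal charge now.

Barriers from the reactant at its lowest located minimum, in electronic energy, in the gas phase, on geometries optimised at B3LYP-D3(BJ)/def2-SVP. At B3LYP-D3(BJ)/def2-SVP this step's barrier is 32.2 kcal/mol, at B3LYP-D3(BJ)/def2-TZVP 32.9 kcal/mol: a move by +0.7 kcal/mol. Over 108 steps of the class, computed alike, that change has a median of +0.3 kcal/mol; its middle eight tenths run from -0.4 kcal/mol to +0.7 kcal/mol: this step lies at the upper edge of that span. A small median move, +0.3 kcal/mol: the allowance is what to mind; for a next step computed alike expect the barrier at B3LYP-D3(BJ)/def2-TZVP within 0.7 kcal/mol of its barrier at B3LYP-D3(BJ)/def2-SVP plus the class's median: among the steps counted the allowance covered eight of ten or more. The bare distance between this step's two barriers is 0.7 kcal/mol; the sum comes to 32.5 kcal/mol with the median, 0.4 kcal/mol away: within the allowance. The 108 steps counted include this step.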